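`CCO[C:1]1=[C:6](C(=O)OC)[CH2:5][S:8](=O)(=O)[CH2:7]1`

Let us look at what is on the board. C1 carries the ethoxy group, C6 carries the ester group, and these two carbons share the ring double bond. C5 and C7 are the two methylene carbons of the five-membered ring, each bonded to S8, and S8 holds two oxygens. As drawn, the step runs `CCO[C:1]1=[C:6](C(=O)OC)[CH2:5][S:8](=O)(=O)[CH2:7]1>>CCO[C:1]([C:6](C(=O)OC)=[CH2:5])=[CH2:7].O=[S:8]=O`. As drawn, from left to right, this step is a cheletropic loss of sulfur dioxide from a 3-sulfolene to a diene. C5-S8 and C7-S8 break. C5-C6 rises to a double bond, C1-C7 rises to a double bond, and C6-C1 drops to a single bond.

What should the two substituents do? From the structures one would expect them to change the barrier only slightly. The forecaster reasoned that two new double bonds should repay the loss of the central one. It expected little charge separation at the saddle point, and it reasoned that neither group should speed the step much. The forecaster expected a slight easing of the barrier because the ethoxy group should stabilise the product diene. The forecaster reasoned that trading two carbon-sulfur bonds for one extra carbon-carbon pi bond should leave the products above the reactant in electronic energy.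

Now we turn to the energies. The level is ωB97M-V/def2-TZVP//B3LYP-D3(BJ)/def2-SVP in the gas phase and the energies are given in electronic energy, unless something else is named; a barrier is counted from the reactant at its lowest located minimum. For the saddle point, the calculation gives a barrier of 33.4 kcal/mol in electronic energy above the reactant at its lowest located minimum at ωB97M-V/def2-TZVP//B3LYP-D3(BJ)/def2-SVP in the gas phase. The blind forecast of 33.0 kcal/mol for the barrier in electronic energy above the reactant at its lowest located minimum at ωB97M-V/def2-TZVP//B3LYP-D3(BJ)/def2-SVP in the gas phase came out 0.4 kcal/mol too low, which counts as a hit.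

That is one saddle point, and we can quote it in several kinds of energy. With zero-point energy included, we write a barrier of 31.8 kcal/mol in electronic energy with zero-point energy above the reactant at its lowest located minimum at ωB97M-V/def2-TZVP//B3LYP-D3(BJ)/def2-SVP in the gas phase. The enthalpy of activation is the enthalpy of the saddle point minus that of the reactant: electronic energy plus zero-point and thermal energy, before any entropy term. For the enthalpy, we write a barrier of 31.9 kcal/mol in enthalpy above the reactant at its lowest located minimum at ωB97M-V/def2-TZVP//B3LYP-D3(BJ)/def2-SVP in the gas phase. The harmonic free energy brings us to a barrier of 31.7 kcal/mol in free energy (harmonic, 1 atm) above the reactant at its lowest located minimum at ωB97M-V/def2-TZVP//B3LYP-D3(BJ)/def2-SVP in the gas phase. Treating the low modes after Grimme, we have a barrier of 31.5 kcal/mol in free energy (low modes after Grimme, 1 atm) above the reactant at its lowest located minimum at ωB97M-V/def2-TZVP//B3LYP-D3(BJ)/def2-SVP in the gas phase. Next comes the standard state, and the harmonic treatment shows a barrier of 31.7 kcal/mol in free energy (harmonic, 1 M) above the reactant at its lowest located minimum at ωB97M-V/def2-TZVP//B3LYP-D3(BJ)/def2-SVP in the gas phase. With the low modes after Grimme, that entry becomes a barrier of 31.5 kcal/mol in free energy (low modes after Grimme, 1 M) above the reactant at its lowest located minimum at ωB97M-V/def2-TZVP//B3LYP-D3(BJ)/def2-SVP in the gas phase.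

Where does the count start? The path has its own minimum at the reactant end, and from there we write a barrier of 33.4 kcal/mol in electronic energy above the minimum at the reactant end of the path at ωB97M-V/def2-TZVP//B3LYP-D3(BJ)/def2-SVP in the gas phase.

Where does the step lead? We note a reaction energy in electronic energy between the minima at the two ends of the path at B3LYP-D3(BJ)/def2-SVP in the gas phase that comes to 0.0 kcal/mol. We also note a reaction energy in electronic energy between the minima at the two ends of the path at ωB97M-V/def2-TZVP//B3LYP-D3(BJ)/def2-SVP in the gas phase that comes to 13.0 kcal/mol. We then have a reaction energy in electronic energy between the separate, relaxed molecules of the two sides at ωB97M-V/def2-TZVP//B3LYP-D3(BJ)/def2-SVP in the gas phase that comes to 16.6 kcal/mol. The blind forecast of 13.0 kcal/mol for the reaction energy in electronic energy between the separate, relaxed molecules of the two sides at ωB97M-V/def2-TZVP//B3LYP-D3(BJ)/def2-SVP in the gas phase came out 3.6 kcal/mol too low.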